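`[H]/N=[CH:1]/[CH3:6].NN(N)[N:3]=[CH2:2]`

Six atoms, C6, H6, C2, N3, H1 and C1, make up the ring at the saddle point of this step: `[H]/N=[CH:1]/[CH3:6].NN(N)[N:3]=[CH2:2]>>N=[C:1]=[CH2:6].NN(N)[NH:3][CH3:2]`. The class of this step gathers steps that start from two molecules, drawn from a public data set and recomputed at one level, in each of which, as here, a carbon-hydrogen bond forms, a hydrogen-nitrogen bond forms, two carbon-hydrogen bonds break, a carbon-carbon single bond becomes a double bond and a carbon-nitrogen double bond becomes a single bond. Of a structure only the changing bonds, and which of them have an atom in common, decide on membership; 9 non-hydrogen atoms is the largest member's size. The imine `[H]/N=[CH:1]/[CH3:6]` has C1 bearing H1, a double bond to a nitrogen with one hydrogen, and a single bond to C6. C6 is a methyl carbon, and H6 is one of its three hydrogens. The other molecule, `NN(N)[N:3]=[CH2:2]`, has a methylene end: C2 bears two hydrogens and a double bond to N3. N3 bears no hydrogen, and its other bond runs to a nitrogen that carries two amino groups. Two bonds break and two form, all of them to hydrogen: C6-H6 and C1-H1 break, while H6-C2 and H1-N3 form. Between the two carbons of the imine, C6-C1 rises to a double bond, and in the other molecule C2-N3 drops to a single bond. New in one product is that two double bonds meet at C1, which now bears no hydrogen, one to C6 and one, as before, to nitrogen, with two hydrogens left on C6. New in the other are a methyl group at C2 and a hydrogen on N3, which now has single bonds only. The two barriers are taken from the separated molecules; one level serves throughout, B3LYP-D3(BJ)/def2-SVP, for geometries and harmonic frequencies too; free energies are for ideal gases at 1 atm each, 298.15 K; in this class two molecules meet at the saddle point. A free energy of activation holds more than the electronic barrier: the changes in zero-point energy and thermal enthalpy, and the entropy change times minus the temperature. A correction of +8.1 kcal/mol leads from this step's barrier of 58.6 kcal/mol in electronic energy to 66.7 kcal/mol in free energy. At the saddle point the two partners travel and tumble as one body; the free motion that is lost shows in the entropy term, +12.7 kcal/mol by itself. The class is counted over 43 steps: their median correction is +8.6 kcal/mol, and four in five of them fall between +7.4 kcal/mol and +9.4 kcal/mol; the step told here lies inside that range. On a further step of the class add 8.6 kcal/mol to the electronic barrier and keep a margin of 1.2 kcal/mol: that held in at least four of five counted steps. 58.6 kcal/mol plus 8.6 kcal/mol makes 67.2 kcal/mol; computed: 66.7 kcal/mol; the gap, 0.5 kcal/mol, lies inside the margin. B3LYP-D3(BJ)/def2-SVP puts this step's electronic barrier too low: on the same geometries ωB97M-V/def2-TZVP gives 67.3 kcal/mol.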